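`F/[CH:3]=[CH:2]/[CH:9]=[CH2:5].O=C[CH:1]=[CH2:7]`

At the saddle point the reacting atoms form a ring of six: C3, C2, C9 and C5 from the fluorinated diene `C=C/C=C/F`, C7 and C1 from its partner `C=CC=O`. The whole step, with labels, is `F/[CH:3]=[CH:2]/[CH:9]=[CH2:5].O=C[CH:1]=[CH2:7]>>O=C[C@@H:1]1[C@@H:3](F)[CH:2]=[CH:9][CH2:5][CH2:7]1`. Reading round that ring from the drawn structures is simple. C5-C7 forms, joining the two methylene ends. C3-C1 forms, joining the carbon that bears the fluorine to the carbon that bears the aldehyde group. C5-C9 drops to a single bond, C2-C3 drops to a single bond, and C7-C1 drops to a single bond. C9-C2 rises to a double bond. The product `O=C[C@H]1CCC=C[C@@H]1F` is a cyclohexene with the fluorine and the aldehyde group on neighbouring carbons. The saddle point located for this step is the exo one, with the diene s-cis.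

As somebody who reads such results with a flask in mind, I have two plain questions. How high is the barrier? And how does the number change when the energy is worked out by another method, while the structures stay as they were optimised?

A word on conventions comes before any energy: what follows is electronic energy at B3LYP-D3(BJ)/def2-SVP in the gas phase wherever nothing else is named, with each barrier counted from the separated molecules. The saddle point and the minima on both sides were optimised at that level, and the other two levels are single points on those structures.

The geometry's own level yields a 9.6 kcal/mol barrier in electronic energy above the separated molecules at B3LYP-D3(BJ)/def2-SVP in the gas phase. For the whole step it returns a reaction energy in electronic energy between the separate, relaxed molecules of the two sides at B3LYP-D3(BJ)/def2-SVP in the gas phase that comes to -44.6 kcal/mol.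

Next comes a different functional with a different basis set. Here the calculation finds a 14.3 kcal/mol barrier in electronic energy above the separated molecules at M06-2X/6-311+G(d,p)//B3LYP-D3(BJ)/def2-SVP in the gas phase. As for the shift, set against B3LYP-D3(BJ)/def2-SVP, M06-2X/6-311+G(d,p)//B3LYP-D3(BJ)/def2-SVP raises the barrier, counted from the separated molecules, by 4.8 kcal/mol, both in electronic energy in the gas phase. The step as a whole has a reaction energy in electronic energy between the separate, relaxed molecules of the two sides at M06-2X/6-311+G(d,p)//B3LYP-D3(BJ)/def2-SVP in the gas phase that comes to -46.6 kcal/mol.

The third level is the remaining one. Its result for the step as a whole is a reaction energy in electronic energy between the separate, relaxed molecules of the two sides at ωB97M-V/def2-TZVP//B3LYP-D3(BJ)/def2-SVP in the gas phase that comes to -46.2 kcal/mol. For the climb to the saddle point it gives a 17.1 kcal/mol barrier in electronic energy above the separated molecules at ωB97M-V/def2-TZVP//B3LYP-D3(BJ)/def2-SVP in the gas phase. Set against B3LYP-D3(BJ)/def2-SVP, ωB97M-V/def2-TZVP//B3LYP-D3(BJ)/def2-SVP raises the barrier, counted from the separated molecules, by 7.6 kcal/mol, both in electronic energy in the gas phase.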